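Let us start with what is drawn. The reactant `C[c:7]1[nH][nH:6][c:8](=[O:1])[c:3]1N` is a ring of five atoms: two neighbouring nitrogens that each bear a hydrogen, the carbonyl carbon C8 with its oxygen O1, the carbon C3 with an amino group on it, and the carbon C7 with a methyl group on it. N6 is the nitrogen bonded to C8. The other nitrogen is bonded to C7.

Now the product, `C[C:7]1([C:3](N)=[C:8]=[O:1])N[NH:6]1`. Here N6 is bonded to C7, so C7 and the two nitrogens make a ring of three atoms, and C7 still bears its methyl group. C3 hangs off C7 as a side chain, still with its amino group, and C8 is left with two neighbours only, C3 and O1. In terms of bonds we write it like this: N6-C7 forms, N6-C8 breaks. The nitrogen walks from one carbon to the other, and the reacting atoms N6, C7, C3 and C8 form a ring of four atoms at the transition state.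

What would one say from the drawings alone? The forecaster reasoned that giving up the delocalised five-membered ring for a small ring and a cumulated side chain should cost a great deal of energy. It reasoned that such a costly step should have its barrier top close to the product in geometry. The forecaster thought that the opening at C8 is what releases the migrating nitrogen, so it expected the breaking bond to change ahead of the forming one. The forecaster argued that the nitrogen stays tethered throughout, so it expected no resting point between the two ends. Its number for the barrier we set against the calculation below.

Now we walk along the path. Two conventions for the whiteboard: the level is B3LYP-D3(BJ)/def2-SVP in the gas phase and the energies are given in electronic energy, unless something else is named; a barrier is counted from the minimum at the reactant end of the path. And by bond order is meant the Wiberg bond order in the IAO basis.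

We look at the two bonds of N6 close to the reactant end of the stretch. There, 3% into the stretch of the path in which the bonds change, the electronic energy at B3LYP-D3(BJ)/def2-SVP in the gas phase stands at 20.0 kcal/mol above the minimum at the reactant end of the path; N6-C7 is 2.22 Å long (bond order 0.06), N6-C8 is 1.50 Å long (0.99).

Where is the top? In the calculation, the transition state lies at 76% of the stretch of the path in which the bonds change. On that position, the blind forecast that the transition state would be late holds: judged by how far the bond changes have come, the transition state is late.

Then we go to the far end and look at the same two bonds of N6 again, now with the three-membered ring in mind. In the calculation, 99% into the stretch of the path in which the bonds change, the electronic energy at B3LYP-D3(BJ)/def2-SVP in the gas phase stands at 76.6 kcal/mol above the minimum at the reactant end of the path; N6-C7 is 1.58 Å long (bond order 0.90), N6-C8 is 2.57 Å long (0.04).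

What about the sequence of the two bonds? The blind forecast that N6-C8 would change before N6-C7 along the path holds: along the path N6-C7 lags behind N6-C8. For the shape of the profile between the two ends, the forecast that the path would run in one stage holds: the path runs in one stage.

That leaves the height. The path's own top corresponds to a barrier in electronic energy above the minimum at the reactant end of the path at B3LYP-D3(BJ)/def2-SVP in the gas phase that comes to 97.1 kcal/mol. A single point on the same geometry gives a barrier in electronic energy above the minimum at the reactant end of the path at ωB97M-V/def2-TZVP//B3LYP-D3(BJ)/def2-SVP in the gas phase that comes to 94.8 kcal/mol. Regarding the height, the blind forecast of 62.0 kcal/mol for the barrier in electronic energy above the minimum at the reactant end of the path at B3LYP-D3(BJ)/def2-SVP in the gas phase was 35.1 kcal/mol too low.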